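`C=[C:9]1C[C:1](C)=[C:2](N)[NH:8]1`

C1 carries a methyl group and C2 an amino group, and a double bond joins these two carbons. N8 bears a hydrogen and is bonded to C2 and to C9. C9 carries an exocyclic methylene group, and a ring methylene group links it to C1. The reaction as drawn is `C=[C:9]1C[C:1](C)=[C:2](N)[NH:8]1>>[H]/[N:8]=[C:2](\N)[C:1]1(C)C[C:9]1=C`.

What is called its class here: steps of two public data sets, computed anew, whose bonds form, break and change in order between the same elements and in the same pattern as this one's.

What is the reactant? It is a neutral five-membered ring made of N8, C2, C1, the ring methylene carbon and C9. It holds two double bonds as drawn: one inside the ring, between C1 and C2, and one outside it, from C9 to its methylene end.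

Which bonds change? C9-C1 forms and N8-C9 breaks. N8-C2 rises to a double bond, and C2-C1 drops to a single bond. The attachment of C9 passes from nitrogen to carbon, and no hydrogen changes its atom. The methyl group, the amino group and both methylene groups keep the bonds they have.

What do the reacting atoms make at the saddle point? C9, C1, C2 and N8 form a ring of four atoms there.

What is new in the product? A three-membered ring of C1, C9 and the methylene carbon between them takes the place of the five-membered ring, and C9 keeps its exocyclic methylene group. C1 now bears the methyl group and C2, which stands outside the new ring. C2 bears the amino group and a double bond to N8, and N8 keeps its hydrogen.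

Both barriers are electronic energies in the gas phase, counted from the minimum at the reactant end of the path, on geometries from B3LYP-D3(BJ)/def2-SVP. At B3LYP/def2-SVP this step's barrier is 77.2 kcal/mol, at B3LYP-D3(BJ)/def2-SVP 77.3 kcal/mol: a move by +0.1 kcal/mol. Among the 196 steps of its class computed alike the median move is -0.1 kcal/mol; between -1.3 kcal/mol and +0.7 kcal/mol lie eight of ten: this step lies inside that span. Between B3LYP/def2-SVP and B3LYP-D3(BJ)/def2-SVP the class's median move is small, -0.1 kcal/mol: on a next step of this class computed alike it is the allowance that counts: 1.2 kcal/mol around the barrier at B3LYP/def2-SVP with the median added, as in eight of ten or more of these steps. For this step too the sum came within the allowance: 77.1 kcal/mol, 0.2 kcal/mol from its barrier at B3LYP-D3(BJ)/def2-SVP; with nothing added the two barriers lie 0.1 kcal/mol apart; this step is itself among the 196 steps counted.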